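Look at the flanks of the turning bond first, on this drawing: `c1cc[c:7]([c:5]([c:9]1[F:4])-[c:10]1[cH:3]ccc2[c:1]1[n:8]nc(c2N)C(=O)NCCC)[O:2][CH3:6]`. The bond in question is C10-C5, joining a fused core to a phenyl ring. Of the four atoms beside the axis, C1 belongs to a fused ring, C3 bears a hydrogen, C9 bears a fluorine and C7 bears a methoxy group. The ring nitrogen N8 is bonded to C1, and the methyl carbon C6 sits on O2. Away from the axis, the core also holds an amino group and a propyl amide. The motion is a biaryl-type turn through the plane. Going through the plane brings C1 past C7 and C3 past C9. A neural network potential named OrbMol v2 provided energies and structures.

Working from the drawing alone, the forecaster counted every flanking position as filled except the one holding H3, and noted that the ring fusion at C1 put the bare nitrogen N8 beside the axis, where it carried no hydrogen but still took up space. With both positions beside the axis occupied on the phenyl ring, and no conjugation strong enough to compete, the forecaster took the two rings to start far from coplanar, though a little short of perpendicular, as the fluorine side was small. Going through the plane, the methoxy oxygen was pictured as driven towards C1 and N8, with lone-pair repulsion added to the steric contact, while the methyl group pointed away from the core and left the oxygen as the only atom touching it. On the other flank, the fluorine was thought to press on H3, a mild clash with some electrostatic relief. The transition state was expected to ease this strain by splaying the exocyclic bonds, bending the rings and stretching the central bond. The forecaster put most of the cost on the side where oxygen met the ring fusion, added a smaller share for the side where fluorine met hydrogen, and treated the distant amino and amide groups as minor.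

Now the calculation. Barriers count from the first minimum, as gas-phase electronic energy. The turn has to cross a 28.2 kcal/mol barrier. The path began from a single initial conformer. The guess for the barrier, 16.0 kcal/mol, was 12.2 kcal/mol too low. The end minus the start comes to 0.0 kcal/mol, and the two count as level. The potential imitates ωB97M-V with def2-TZVPD. At the saddle point the angle between the two ring planes comes to 12°; it is about 65° in the form it leaves and about 70° in the form it reaches. The guess for the twist at the start, 68°, lay about 3° too wide. The torsion angle C1-C10-C5-C9 measures 167° in the transition structure. Where C1 passes C7, the nearest approach is N8···O2 at 2.52 Å. Where C3 passes C9, the nearest approach is H3···F4 at 1.95 Å. C10-C5 moves from 1.48 Å in the form it leaves to 1.52 Å in the transition state and to 1.48 Å in the form it reaches. A turn about C7-O2 comes with the motion. The passage with C1 facing C9 was not computed.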